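A: Start from `N[c:5]1[n:4][n:9][nH:3][cH:8]1`. It is a five-membered ring holding three adjacent nitrogens, N4, N9 and N3, and two carbons, C5 and C8. C5 bears an amino group, C8 bears a hydrogen, and N3 carries the ring's own hydrogen.

B: And the products?

A: `N[C:5]#[CH:8]` and `[N-:4]=[N+:9]=[NH:3]`. The two carbons leave as one fragment with the amino group still on C5, the three nitrogens as the other, with the hydrogen still on N3.

B: Then read off the bonds. Which ones hold the two fragments to each other?

A: C5-N4 breaks, and C8-N3 breaks. Inside the carbon fragment, the ring bond between C5 and C8 is drawn as a triple bond in the product. The nitrogen chain stays joined through N9.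

B: Two ring bonds are given up and nothing new is closed. How high is the saddle point for that, and how high do the products lie? And where were the geometries found?

A: The convention comes ahead of any number: unless something else is named, an energy here is an electronic energy at B3LYP-D3(BJ)/def2-SVP in the gas phase, and a barrier is counted from the minimum at the reactant end of the path. The saddle point and the minima on both sides were optimised there; the other levels are single points on those structures.

B: The climb, then?

A: The calculation finds an 88.0 kcal/mol barrier in electronic energy above the minimum at the reactant end of the path at B3LYP-D3(BJ)/def2-SVP in the gas phase.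

B: And across the whole step?

A: The product end comes with a reaction energy of 66.1 kcal/mol in electronic energy between the minima at the two ends of the path at B3LYP-D3(BJ)/def2-SVP in the gas phase.

B: Now another level, same structures. What does it say of the barrier?

A: It yields a 92.5 kcal/mol barrier in electronic energy above the minimum at the reactant end of the path at M06-2X/def2-TZVP//B3LYP-D3(BJ)/def2-SVP in the gas phase. As for the shift, going from B3LYP-D3(BJ)/def2-SVP to M06-2X/def2-TZVP//B3LYP-D3(BJ)/def2-SVP, in electronic energy in the gas phase, raises the barrier, counted from the minimum at the reactant end of the path, by 4.5 kcal/mol.

B: Its reaction energy?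

A: This level has a reaction energy of 64.4 kcal/mol in electronic energy between the minima at the two ends of the path at M06-2X/def2-TZVP//B3LYP-D3(BJ)/def2-SVP in the gas phase.

B: And the remaining level?

A: Computed there is a 93.3 kcal/mol barrier in electronic energy above the minimum at the reactant end of the path at ωB97M-V/def2-TZVP//B3LYP-D3(BJ)/def2-SVP in the gas phase. Between the ends it has a reaction energy of 67.9 kcal/mol in electronic energy between the minima at the two ends of the path at ωB97M-V/def2-TZVP//B3LYP-D3(BJ)/def2-SVP in the gas phase.

B: What is the shift against the geometry's own level?

A: Going from B3LYP-D3(BJ)/def2-SVP to ωB97M-V/def2-TZVP//B3LYP-D3(BJ)/def2-SVP, in electronic energy in the gas phase, raises the barrier, counted from the minimum at the reactant end of the path, by 5.3 kcal/mol.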